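`Fc1cccc([C:1]2=[C:5](F)[C:7](=[O:3])[C:9](=[O:2])[O:4]2)c1`

Let us look at the ring on the board before we ask anything of it. The ring as drawn has five members. C9 carries the carbonyl oxygen O2 and sits between the ring oxygen O4 and C7. C7 carries a carbonyl oxygen of its own, O3, and its other ring neighbour is C5, which bears a fluorine. C1 bears the fluorophenyl group and closes the ring through O4.

Here is the whole step: `Fc1cccc([C:1]2=[C:5](F)[C:7](=[O:3])[C:9](=[O:2])[O:4]2)c1>>[O+:2]#[C-:9].Fc1cccc([C:1](=[O:4])[C:5](F)=[C:7]=[O:3])c1`. As drawn, from left to right, this step is a loss of carbon monoxide from a furan-2,3-dione to an alpha-oxoketene.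

We read across the arrow. Two bonds break, O4-C9 and C9-C7, and C9 leaves with O2 as carbon monoxide, with C9-O2 rising to a triple bond. On the other side, O4 stands on C1 as a carbonyl oxygen, and O4-C1 rises to a double bond. C5-C1 drops to a single bond, and C7-C5 rises to a double bond. C7 keeps O3.

The saddle point and the minima on both sides are optimised at B3LYP-D3(BJ)/def2-SVP in gas phase, and every other level here is a single point on those geometries. How high is the saddle point at the geometry's own level? What do the other levels give for this same step? And how far does each stand from the first?

Unless something else is named, barriers are counted from the reactant at its lowest located minimum and given in electronic energy, in the gas phase, at B3LYP-D3(BJ)/def2-SVP. For this step we start from a barrier of 35.8 kcal/mol in electronic energy above the reactant at its lowest located minimum at B3LYP-D3(BJ)/def2-SVP in the gas phase.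

Now the single points. Our first one brings a barrier of 34.5 kcal/mol in electronic energy above the reactant at its lowest located minimum at B3LYP/6-31G(d)//B3LYP-D3(BJ)/def2-SVP in the gas phase. The second, with the basis set of the geometry's own level, brings a barrier of 43.6 kcal/mol in electronic energy above the reactant at its lowest located minimum at PBE0-D3(BJ)/def2-SVP//B3LYP-D3(BJ)/def2-SVP in the gas phase. The third comes out with a barrier of 36.3 kcal/mol in electronic energy above the reactant at its lowest located minimum at ωB97X-D/def2-TZVP//B3LYP-D3(BJ)/def2-SVP in the gas phase.

What about the two ends of the step, with carbon monoxide and the alpha-oxoketene apart from each other? We begin again from the geometry's own level, with a reaction energy that comes to 31.1 kcal/mol in electronic energy between the separate, relaxed molecules of the two sides at B3LYP-D3(BJ)/def2-SVP in the gas phase. The first single point brings a reaction energy that comes to 27.7 kcal/mol in electronic energy between the separate, relaxed molecules of the two sides at B3LYP/6-31G(d)//B3LYP-D3(BJ)/def2-SVP in the gas phase. The second brings a reaction energy that comes to 39.4 kcal/mol in electronic energy between the separate, relaxed molecules of the two sides at PBE0-D3(BJ)/def2-SVP//B3LYP-D3(BJ)/def2-SVP in the gas phase. The third comes out with a reaction energy that comes to 25.9 kcal/mol in electronic energy between the separate, relaxed molecules of the two sides at ωB97X-D/def2-TZVP//B3LYP-D3(BJ)/def2-SVP in the gas phase.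

Now we write the barriers against the geometry's own level, in the same sequence. In electronic energy in the gas phase, the change from B3LYP-D3(BJ)/def2-SVP to B3LYP/6-31G(d)//B3LYP-D3(BJ)/def2-SVP lowers the barrier, counted from the reactant at its lowest located minimum, by 1.3 kcal/mol. For the second single point, in electronic energy in the gas phase, the change from B3LYP-D3(BJ)/def2-SVP to PBE0-D3(BJ)/def2-SVP//B3LYP-D3(BJ)/def2-SVP raises the barrier, counted from the reactant at its lowest located minimum, by 7.8 kcal/mol. For the third, in electronic energy in the gas phase, the change from B3LYP-D3(BJ)/def2-SVP to ωB97X-D/def2-TZVP//B3LYP-D3(BJ)/def2-SVP moves the barrier, counted from the reactant at its lowest located minimum, by 0.5 kcal/mol: the two values count as about the same.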